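What happens between the two molecules in `N=[C:3]=[CH2:4].[H]/N=[C:1](/C#N)[NH2:6]>>[H]/N=[C:3](/[CH2:4]/[C:1](C#N)=N\[H])[NH2:6]`, and how high is the barrier of that step?

Two bonds have to form, C4-C1 and C3-N6, and one has to break, C1-N6. The steps classed with this one are steps that start from two molecules, taken from a public data set and computed anew; they share one pattern of bonds with it: a carbon-carbon bond forms, a carbon-nitrogen bond forms, a carbon-nitrogen bond breaks and a carbon-carbon double bond becomes a single bond. The class takes in which changing bonds share an atom and leaves out all else in a structure; in size the members go up to 10 non-hydrogen atoms.

One molecule is a chain of three heavy atoms: C4 is a methylene end, double-bonded to C3, and C3 is double-bonded to a nitrogen bearing one hydrogen. The other has C1 at its centre, and C1 carries three groups: a cyano group, an amino group whose nitrogen is N6, and a nitrogen bearing one hydrogen, joined to C1 by a double bond. Both molecules are neutral as drawn. C1 exchanges N6 for C4: C1-N6 breaks and C4-C1 forms. N6 takes C3 as its new partner in C3-N6, with its two hydrogens still on it, and C4-C3 drops to a single bond. At the saddle point the reacting atoms C1, C4, C3 and N6 form a ring of four atoms. New in the product is the link through C4, which bears two hydrogens and joins C3 to C1. C3 now bears the amino group and a double bond to its nitrogen; C1 bears the cyano group and a double bond to its nitrogen.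

The two barriers are taken from the separated molecules; one level serves throughout, B3LYP-D3(BJ)/def2-SVP, for geometries and harmonic frequencies too; free energies are for ideal gases at 1 atm each, 298.15 K; in this class two molecules meet at the saddle point. To reach a free energy of activation the electronic barrier is corrected for zero-point energy, for thermal enthalpy and, through minus the temperature times its change, for entropy. A correction of +14.8 kcal/mol leads from this step's barrier of 45.3 kcal/mol in electronic energy to 60.1 kcal/mol in free energy. Two molecules become one unit at the saddle point, so free motion turns into vibration: the entropy term alone comes to +13.9 kcal/mol. Four in five of 210 counted steps of the class show a correction from +12.6 kcal/mol to +15.5 kcal/mol, median +14.1 kcal/mol; this step's correction lies inside that range. A margin of 1.5 kcal/mol around the electronic barrier plus 14.1 kcal/mol took in at least four in five of these steps: keep it for a further step. Applied here the rule yields 59.4 kcal/mol, the calculation 60.1 kcal/mol; that leaves 0.7 kcal/mol, which is inside the margin.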